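`Clc1ccccc1[CH2:7][C:3][Cl:6]`

Student: Which bonds change in this step, and what can I read from the drawing alone?

Tutor: Start from the drawing and look at what sits at the two reacting atoms, C3 and C7, in `Clc1ccccc1[CH2:7][C:3][Cl:6]>>Clc1ccccc1/[CH:7]=[CH:3]\[Cl:6]`. C3 bears the chlorine Cl6. C7 bears an aromatic six-membered ring, and that ring has a chlorine of its own on the ring carbon next to the point of attachment. The step drawn here, read from left to right, is a 1,2-shift of hydrogen in a singlet carbene.

Now take the two sides one at a time. On the left stands the carbene, `[Cl:6][C:3][CH2:7]c1ccccc1Cl`, in which C3 is the carbene carbon, drawn with two bonds. C7 is a methylene carbon there, and we will call one of its two hydrogens H7. On the right stands `[Cl:6]/[CH:3]=[CH:7]\c1ccccc1Cl`, an alkene whose two double-bonded carbons are C7 and C3, drawn with Cl6 and the ring cis to each other. The new bond on the product side is H7-C3, and the bond that is gone is H7-C7. C3 carries no hydrogen on the left, and on the right H7 is its one hydrogen. C7 carries two hydrogens on the left and one on the right. C7-C3 rises to a double bond in the same step. Each side of the drawing is a single molecule with the same atoms, and H7 is the one atom that changes its partner.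

The level is B3LYP-D3(BJ)/def2-SVP in the gas phase, for geometries and harmonic frequencies too; throughout this class one molecule becomes another; each reaction energy is the difference between the reactant and the product, each at its lowest located minimum: what the product side has, less what the reactant side has; each species counts as an ideal gas at 1 atm, 298.15 K. In electronic energy the reaction energy is -62.7 kcal/mol, in free energy -60.5 kcal/mol: this step's correction comes to +2.2 kcal/mol. The number of molecules stays the same, so translation and nearly all rotation carry over: the entropy term alone comes to +0.6 kcal/mol; the rest of the correction, +1.6 kcal/mol, is zero-point energy and thermal enthalpy. Taking every class together, over 14,077 computed steps in which one molecule becomes another, none larger than 26 non-hydrogen atoms, the corrections have their median at 0.0 kcal/mol; -1.7 kcal/mol to +2.8 kcal/mol holds four in five; for any such step of a class not counted here the electronic reaction energy stands as the estimate; margin 2.8 kcal/mol. Within the class, over 117 counted steps, the correction has its median at +1.7 kcal/mol; +0.3 kcal/mol to +2.8 kcal/mol holds four of five; this step lies inside that range. With the class known, add 1.7 kcal/mol to a further step's electronic reaction energy to get the one in free energy, with a margin of 1.4 kcal/mol (how far that range reaches from its median); the margins told here describe the correction's spread, not the reaction energy's accuracy. Here the rule by the count of molecules leaves -62.7 kcal/mol as it stands, and the calculation gives -60.5 kcal/mol: a gap of 2.2 kcal/mol, inside that rule's margin of 2.8 kcal/mol. By the class's rule the estimate is -62.7 kcal/mol plus 1.7 kcal/mol, or -61.0 kcal/mol: a gap of 0.5 kcal/mol to the computed -60.5 kcal/mol, inside that rule's margin of 1.4 kcal/mol; here the class's rule comes nearer.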